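`C/[CH:7]=[CH:5]/[CH-:9][N+:3](CC#N)=[CH2:4]>>C[C@@H:7]1[CH2:4][N:3](CC#N)[CH:9]=[CH:5]1`

`C/[CH:7]=[CH:5]/[CH-:9][N+:3](c1ccc(C#N)cc1)=[CH2:4]>>C[C@H:7]1[CH2:4][N:3](c2ccc(C#N)cc2)[CH:9]=[CH:5]1`

Read from left to right, both reactions drawn here are of one class: each is a 1,5-electrocyclisation of a C-vinyl azomethine ylide.

The single change between the two structures is the group on N3. The cyanomethyl member carries a methylene carbon bearing a cyano group there, and the 4-cyanophenyl member carries a benzene ring joined to N3 through one ring carbon, with a cyano group on the opposite ring carbon. The rest of the two reactants is alike. Each is an open chain of five atoms, C4, N3, C9, C5 and C7, with a methyl group on C7. As drawn, C4 is a methylene end double-bonded to N3, which has a formal positive charge; C9 has a formal negative charge, and C5 and C7 share a double bond. In both reactions the two chain ends join: C4-C7 forms and closes a ring, and no bond breaks. In the same step N3-C4 drops to a single bond, C5-C7 drops to a single bond and C9-C5 rises to a double bond. The changed group stands on N3, which is bonded to C4, an end of the new bond. Each product is a neutral five-membered ring with one nitrogen atom and one carbon-carbon double bond. Its nitrogen keeps the changed group, and the methyl group stands on C7.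

The two barriers have the same kind of zero: the reactant at its lowest located minimum; gaps of 1.0 kcal/mol or less are left uncalled; the energies in both media rest on the geometries optimised in the gas phase; the kind of energy and the level stay the same throughout: electronic energy, at B3LYP-D3(BJ)/def2-SVP. In the gas phase one finds a barrier of 10.3 kcal/mol for the cyanomethyl member and of 8.4 kcal/mol for the 4-cyanophenyl member: the 4-cyanophenyl member has the lower barrier, by 1.9 kcal/mol. In a conductor-like polarizable continuum model of acetonitrile the calculation gives 10.3 kcal/mol for the cyanomethyl member and 8.1 kcal/mol for the 4-cyanophenyl member, a gap of 2.2 kcal/mol with the 4-cyanophenyl member as the lower. From the gas phase to the conductor-like model of acetonitrile the cyanomethyl member's barrier moves by 0.0 kcal/mol and the 4-cyanophenyl member's by -0.3 kcal/mol; the 4-cyanophenyl member's barrier less the cyanomethyl member's makes a gap of -1.9 kcal/mol before the change and of -2.2 kcal/mol after, a move of 0.3 kcal/mol. Among 169 counted pairs that 127 reactions of the class form, the sizes of the moves have these medians: 0.3 kcal/mol for a barrier, 0.3 kcal/mol for a gap; for eight of ten gaps the move is 0.8 kcal/mol or less; where the gap is called in the gas phase, in 86 pairs, the order holds in the conductor-like model of acetonitrile in 67, turns in none and is too close to call in 19; this pair is among those counted. Where a further pair of the class comes in, the gap in the conductor-like model of acetonitrile is estimated as the gap in the gas phase, plus or minus 0.8 kcal/mol in eight cases of ten; a barrier by itself moves by 0.3 kcal/mol in the median, no further than a gap (0.3 kcal/mol); none of these numbers says how accurate the continuum model is. Worked on this pair: a move of 0.3 kcal/mol, within the allowance of 0.8 kcal/mol; the pair's order holds: the 4-cyanophenyl member has the lower barrier in the gas phase and in the conductor-like model of acetonitrile.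

How often such an estimate holds was counted on some computed cases of the class; for further cases it may hold less often.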